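Trust only the drawing for now: `O=[N+]([O-])c1cccc(/[CH:5]=[CH:8]/[CH2:4][O:7][C:3](C(Cl)(Cl)Cl)=[NH:9])c1>>O=[N+]([O-])c1cccc([C@@H:5]([NH:9][C:3](C(Cl)(Cl)Cl)=[O:7])[CH:8]=[CH2:4])c1`. On the left, C5 carries the nitrophenyl ring and a double bond to C8, and C8 is joined to C4, a methylene carbon that holds O7. O7 sits on C3, and C3 also bears the trichloromethyl group and a double bond to N9, which carries one hydrogen. On the right, C5 holds the nitrophenyl ring and N9, C3 bears a double bond to O7, and C4 is the methylene end of a double bond to C8. The nitro group sits meta to C5 on that ring, and the ring and the trichloromethyl group stay in place on both sides of the arrow.

N9-C5 forms and O7-C4 breaks. C3-O7 rises to a double bond, C4-C8 rises to a double bond, N9-C3 drops to a single bond and C8-C5 drops to a single bond. Read along the chain, the atoms run N9, C3, O7, C4, C8, C5: the bond that forms joins the two ends of that chain, and the bond that breaks lies at its middle. The calculation finds the reacting atoms in a ring of six atoms at the transition state, in a chair.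

As drawn, from left to right, this step is a [3,3]-sigmatropic rearrangement of an allylic imidate to an amide (the Overman type).

A drawing fixes the bonds at the two ends and nothing between them. The claims on N9-C5 and O7-C4 need their terms stated. By bond order is meant the Wiberg bond order in the IAO basis, by charge the IAO charge. The level is B3LYP-D3(BJ)/def2-SVP in the gas phase and the energies are given in electronic energy, unless something else is named; a barrier is counted from the minimum at the reactant end of the path.

What do N9-C5 and O7-C4 look like at a point on the climb? At 24% of the stretch of the path in which the bonds change the electronic energy at B3LYP-D3(BJ)/def2-SVP in the gas phase is 26.2 kcal/mol above the minimum at the reactant end of the path, with N9-C5 at 2.39 Å (bond order 0.12), O7-C4 at 1.82 Å (0.57).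

Where does the transition state lie? The transition state lies at 43% of the stretch of the path in which the bonds change. How high does it stand? The calculation gives a barrier in electronic energy above the minimum at the reactant end of the path at B3LYP-D3(BJ)/def2-SVP in the gas phase that comes to 29.5 kcal/mol. Beside it stands a barrier in electronic energy above the minimum at the reactant end of the path at ωB97M-V/def2-TZVP//B3LYP-D3(BJ)/def2-SVP in the gas phase that comes to 35.3 kcal/mol.

Do O7-C4 and N9-C5 change together, or one after the other? Along the path O7-C4 changes before N9-C5. Where does each reach half of its change? O7-C4 reaches half of its change at 34% of the stretch of the path in which the bonds change, and N9-C5 reaches half of its change at 60% of that stretch. Which of the two has come further at the transition state? At the transition state, N9-C5 is less advanced than O7-C4. And how far have both come there, by bond order? The two forming and breaking bonds have made 46% of their change in bond order at the transition state, on average: by that measure (under 40% early, over 60% late) it is central; where it lies on the way, in per cent of the stretch, is another measure. The path runs in one stage.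

What is left of O7-C4 at the close of the stretch, and how short is N9-C5 there? At 100% of the stretch of the path in which the bonds change the electronic energy at B3LYP-D3(BJ)/def2-SVP in the gas phase is 7.0 kcal/mol above the minimum at the reactant end of the path, with N9-C5 at 1.56 Å (bond order 0.88), O7-C4 at 2.50 Å (0.03).

The point at 100% of that stretch is not the path's end: its energy stands 19.6 kcal/mol above the minimum at the product end of the path. For the step as drawn, the calculation finds a -12.6 kcal/mol reaction energy in electronic energy between the minima at the two ends of the path at B3LYP-D3(BJ)/def2-SVP in the gas phase.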